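Which end of `[N-]=[N+]=O` bonds to which carbon of `C=CNC(C)=O`, and what does each pairing come to at its transition state?

Good question, and we can begin with the drawings, before any number. Here are the two molecules with their reacting atoms labelled: `[N-:4]=[N+:6]=[O:7]` and `CC(=O)N[CH:9]=[CH2:2]`. In the three-atom molecule, N6 stands in the middle, with N4 at one end and O7 at the other. In the alkene, C9 carries the acetamido group through that group's nitrogen. C2 is a bare methylene end, with nothing on it but hydrogens.

Each end of the three-atom molecule has to bond to one alkene carbon, and there are two ways to pair them. On the substituted carbon at oxygen path, drawn in full as `[N-:4]=[N+:6]=[O:7].CC(=O)N[CH:9]=[CH2:2]>>CC(=O)N[C@H:9]1[O:7][N:6]=[N:4][CH2:2]1`, O7-C9 and N4-C2 form, giving `CC(=O)N[C@@H:9]1[CH2:2][N:4]=[N:6][O:7]1`. On the substituted carbon at nitrogen path, O7-C2 and N4-C9 form, giving `CC(=O)N[C@H]1CON=N1`. Each of these drawn products has a ring of five atoms.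

Now look at what the structures alone suggested. The forecaster reasoned that the amide nitrogen would conjugate into the alkene and place electron density on C2. It reasoned that C9 would be the less nucleophilic end. The forecaster thought that N4 would be the electrophilic end of the dipole and that O7 would be the nucleophilic end. The forecaster argued that N4 on C2 and O7 on C9 would match these polarities. The reverse pairing should be mismatched and should sit higher. The forecaster expected that the path with the substituted carbon at oxygen would have the lower barrier. The forecaster guessed a size for that gap too.

Next come the barriers themselves. Energies are given in electronic energy at ωB97M-V/def2-TZVP//B3LYP-D3(BJ)/def2-SVP in the gas phase and a barrier is counted from the separated molecules, unless something else is named. The blind forecast that the substituted carbon at oxygen path would have the lower barrier holds: the barrier in electronic energy above the separated molecules at ωB97M-V/def2-TZVP//B3LYP-D3(BJ)/def2-SVP in the gas phase on the substituted carbon at nitrogen path, 33.2 kcal/mol, is higher than that on the substituted carbon at oxygen path, 28.0 kcal/mol. On the size of the gap, the blind forecast of 3.0 kcal/mol for the gap by which the substituted carbon at oxygen path would lie below the other, both barriers taken in electronic energy above the separated molecules at ωB97M-V/def2-TZVP//B3LYP-D3(BJ)/def2-SVP in the gas phase, came out 2.2 kcal/mol too small.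

Now walk each path to its transition state, where the reacting atoms form a ring of five atoms on both paths. Charges are IAO charges and bond orders are Wiberg bond orders in the IAO basis, at B3LYP-D3(BJ)/def2-SVP. Start with the pairing of O7 with C9. Its saddle point has lengths of 2.24 Å for O7-C9 and 1.93 Å for N4-C2 at the transition state of the substituted carbon at oxygen path. At the transition state of the substituted carbon at oxygen path, N4-C2 is further along than O7-C9. The transition state of the substituted carbon at oxygen path is early. Now the other pairing, O7 with C2. Its saddle point has lengths of 1.98 Å for O7-C2 and 2.06 Å for N4-C9 at the transition state of the substituted carbon at nitrogen path. The transition state of the substituted carbon at nitrogen path is central.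

Placing the two side by side, the substituted carbon at oxygen path is favoured over the substituted carbon at nitrogen path, of the paths computed. In numbers, the barrier in electronic energy above the separated molecules at ωB97M-V/def2-TZVP//B3LYP-D3(BJ)/def2-SVP in the gas phase of the substituted carbon at nitrogen path lies 5.2 kcal/mol above that of the substituted carbon at oxygen path.

Past the transition states come the two products. The reaction energy in electronic energy between the separate, relaxed molecules of the two sides at ωB97M-V/def2-TZVP//B3LYP-D3(BJ)/def2-SVP in the gas phase on the substituted carbon at oxygen path, -11.4 kcal/mol, is lower than that on the substituted carbon at nitrogen path, -8.0 kcal/mol.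

What sets the two transition states apart at the atoms of the three-atom molecule? Begin at the nitrogen end: the charge on N4 at the transition state of the substituted carbon at nitrogen path, -0.20 e, is more negative than that at the transition state of the substituted carbon at oxygen path, -0.17 e. At the oxygen end, the charge on O7 at the transition state of the substituted carbon at nitrogen path, -0.27 e, is more positive than that at the transition state of the substituted carbon at oxygen path, -0.35 e. Does the charge on O7 at the transition state go along with the barrier in this pair?

In this pair the lower barrier in electronic energy above the separated molecules at ωB97M-V/def2-TZVP//B3LYP-D3(BJ)/def2-SVP in the gas phase goes with the more negative charge on O7 at the transition state.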